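`CC(=O)OC[C:10](=[O:4])[CH:3]=[C:1]=[O:5].[CH:9]#[CH:6]>>CC(=O)OC[c:10]1[o:4][cH:9][cH:6][c:1](=[O:5])[cH:3]1`

`CC(C)O[C:10](=[O:4])[CH:3]=[C:1]=[O:5].[CH:9]#[CH:6]>>CC(C)O[c:10]1[o:4][cH:9][cH:6][c:1](=[O:5])[cH:3]1`

Each of the two reactions drawn here, read from left to right, is a [4+2] cycloaddition of an alpha-oxoketene with an alkyne to a 4H-pyran-4-one.

The single change between the two structures is the group on C10: an acetoxymethyl group in the acetoxymethyl member, an isopropoxy group in the isopropoxy member. In the acetoxymethyl member a methylene carbon links C10 to the acetate oxygen, and C10 is a ketone carbon. In the isopropoxy member an oxygen stands directly on C10, and C10 is an ester carbon. In both members the oxoketene holds the four-atom chain O4, C10, C3, C1, with O5 on C1 at the ketene end. The partner in both is ethyne, with C9 triply bonded to C6. Two bonds form, O4-C9 and C1-C6, and no bond breaks as drawn. C10-C3 rises to a double bond, O4-C10 drops to a single bond, C3-C1 drops to a single bond, and C9-C6 drops to a double bond. The changed group sits on C10, an atom that gains no new bond, and C10 stands next to O4, an atom that gains one. Each product is a pyranone, a six-membered ring with one oxygen in it. There O4 is the ring oxygen, O5 is the carbonyl oxygen on C1, and the changed group remains on C10.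

Each structure is the one optimised in the gas phase, with the solvent model added by a single-point calculation; either member's barrier starts from the separated molecules; the kind of energy and the level stay the same throughout: electronic energy, at B3LYP-D3(BJ)/def2-SVP; at 1.0 kcal/mol or less a gap counts as too close to call.

The acetoxymethyl member's barrier stands at 15.9 kcal/mol and the isopropoxy member's at 17.4 kcal/mol in the gas phase; the gap is 1.5 kcal/mol, and the lower barrier is the acetoxymethyl member's.

In a conductor-like polarizable continuum model of acetonitrile the calculation gives 18.4 kcal/mol for the acetoxymethyl member and 20.1 kcal/mol for the isopropoxy member; the acetoxymethyl member's is the lower by 1.7 kcal/mol.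

Between the gas phase and the conductor-like model of acetonitrile the two barriers move by +2.5 kcal/mol (the acetoxymethyl member) and +2.7 kcal/mol (the isopropoxy member); with its sign, as the isopropoxy member's barrier less the acetoxymethyl member's, the gap reads +1.5 kcal/mol and then +1.7 kcal/mol: a move of 0.2 kcal/mol.

Across 299 counted pairs of 216 reactions in this class, by size, the median move is 2.6 kcal/mol for a barrier and 0.4 kcal/mol for a gap, and eight gaps of ten move by 0.7 kcal/mol or less; the order that is called in the gas phase, in 196 pairs, stands in the conductor-like model of acetonitrile in 170, is turned round in 2 and is too close to call in 24; this pair is one of those counted.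

As for a further pair of this class, the gap in the conductor-like model of acetonitrile is estimated as the gap in the gas phase, plus or minus 0.7 kcal/mol in eight cases of ten; a single barrier is another matter: its median move, 2.6 kcal/mol, is at least twice the gap's, 0.4 kcal/mol; none of these numbers says how accurate the continuum model is.

With 0.2 kcal/mol, the move of this pair's gap lies within the allowance of 0.7 kcal/mol; the order of the two holds, with the acetoxymethyl member the lower in the gas phase as in the conductor-like model of acetonitrile.

How often such an estimate holds was counted on some computed cases of the class; for further cases it may hold less often.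

Outside that comparison, on the same geometries, the more reliable ωB97M-V/def2-TZVP gives gas-phase barriers of 22.5 kcal/mol for the acetoxymethyl member and 25.5 kcal/mol for the isopropoxy member.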